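`O=C1CC[N+:4](=[CH2:9])[N-:1]1.CO[C:8]#[CH:5]>>CO[C:8]1=[CH:5][CH2:9][N:4]2CCC(=O)[N:1]21`

`O=C1CC[N+:4](=[CH2:9])[N-:1]1.COC[C:8]#[CH:5]>>COC[C:8]1=[CH:5][CH2:9][N:4]2CCC(=O)[N:1]21`

Taken from left to right as drawn, each of the two reactions is a 1,3-dipolar cycloaddition of an azomethine imine to an alkyne.

The one change between the two reactions lies in the group on C8: the methoxy member carries a methoxy group there, the methoxymethyl member a methoxymethyl group. On the left-hand side of each reaction stand two molecules. One is the same in both members: a five-membered ring of N1, N4 and three carbons, one of them a carbonyl carbon bonded to N1. N4 carries the formal positive charge and a double bond to the exocyclic methylene carbon C9, and N1 carries the formal negative charge. The other molecule is a terminal alkyne, with hydrogen on C5 and the varied group on C8. On the right-hand side of each reaction stands one uncharged molecule with two five-membered rings that share the N1-N4 bond. Two bonds form, C9-C5 and N1-C8, and close the new ring of C8, C5, C9, N4 and N1. C9-N4, double on the left-hand side, is single on the right-hand side; C5-C8, triple on the left-hand side, is double on the right-hand side. No bond between two atoms is lost outright. In the methoxy member, the group's oxygen is bonded directly to C8 on both sides, an atom whose bonds change. In the methoxymethyl member, the group is attached to C8 on both sides through its methylene carbon, which separates its oxygen from C8.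

Which member has the lower, that is the more negative, reaction energy is said only for differences above 1.0 kcal/mol; only the medium changes; the reaction energies stay electronic and at B3LYP-D3(BJ)/def2-SVP; structures are not part of the comparison: reactants and products are the gas-phase ones in both media; right-hand side less left-hand side, taken between the separate, relaxed molecules of the two sides: that is either member's reaction energy.

Taken in the gas phase, the reaction energy is -67.7 kcal/mol in the methoxy member's case and -63.4 kcal/mol in the methoxymethyl member's: the methoxy member is lower in reaction energy by 4.3 kcal/mol.

In a conductor-like polarizable continuum model of acetonitrile, -57.7 kcal/mol is computed as the reaction energy of the methoxy member, -53.9 kcal/mol as that of the methoxymethyl member, so that the methoxy member lies 3.8 kcal/mol lower.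

The methoxymethyl member's reaction energy less the methoxy member's equals the energy of an exchange on paper, in which the methoxymethyl member's reaction runs forwards and the methoxy member's backwards.

From the gas phase to the conductor-like model of acetonitrile, +10.0 kcal/mol is the shift of the methoxy member's reaction energy and +9.5 kcal/mol that of the methoxymethyl member's; with its sign, the difference is +4.3 kcal/mol before and +3.8 kcal/mol after the change, 0.5 kcal/mol apart.

From 257 reactions of this class 263 pairs were formed and counted: the median sizes are 5.7 kcal/mol for the shift of a reaction energy and 0.6 kcal/mol for the change of a difference; in eight pairs out of ten the change stays at 1.3 kcal/mol or less; a lower member is named in the gas phase in 197 pairs; in the conductor-like model of acetonitrile that member stays lower in 179, gives way in none, and the call is too close in 18; the pairs counted for the class include this pair.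

In the case of one more pair from this class, take the difference in the conductor-like model of acetonitrile to be its value in the gas phase: within 1.3 kcal/mol of that value eight times out of ten; the lower member stays the lower in 179 of 197 pairs that can be ranked; for a single reaction energy the median shift is 5.7 kcal/mol: at least twice a difference's 0.6 kcal/mol; whether the continuum model is right in itself, these counts do not say.

For this pair the rule is off by 0.5 kcal/mol, a miss within the 1.3 kcal/mol that covers eight pairs in ten; in the gas phase as in the conductor-like model of acetonitrile, the lower reaction energy belongs to the methoxy member.

How often such an estimate holds was counted on some computed cases of the class; for further cases it may hold less often.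

On the same geometries the more reliable ωB97M-V/def2-TZVP gives gas-phase reaction energies of -66.1 kcal/mol for the methoxy member and -60.5 kcal/mol for the methoxymethyl member.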